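In `C/[C:6](c1ccc(Br)cc1)=[S+:7]\[O-:4]`, C6 carries a methyl group and a para-bromophenyl ring. C6 is double-bonded to S7, which bears the formal positive charge, and S7 is bonded to O4, which bears the formal negative charge. In `C[C:3]#[C:2]Br`, a triple bond joins C3, which carries a methyl group, to C2, which carries a bromine. The step as drawn: `C/[C:6](c1ccc(Br)cc1)=[S+:7]\[O-:4].C[C:3]#[C:2]Br>>C[C@:6]1(c2ccc(Br)cc2)[S:7][O:4][C:2](Br)=[C:3]1C`.

As drawn, from left to right, this step is a 1,3-dipolar cycloaddition of a sulfine (a thiocarbonyl oxide) to an alkyne.

Two bonds form, C6-C3 and O4-C2. C6-S7 drops to a single bond. C3-C2 is drawn triple on the left and double on the right. The drawn product is a five-membered ring with sulfur and oxygen next to each other. C6 keeps both its methyl group and its aryl ring.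

The forecaster reasoned that the bromine would polarize the triple bond and make C2 the electrophilic end. It thought that this end should suit attack by the oxygen lone pair. The forecaster judged the sulfine to be a fairly stabilized dipole that would be reluctant to give up its delocalization. It also assumed that an alkyne would be a less reactive partner than an alkene. The forecaster inferred its figure for the barrier from these points.

For the reaction energy, the forecaster reasoned that the drive would come from trading two pi bonds for two new sigma bonds. It thought that the weak sulfur-oxygen bond and the lost dipole stabilization would temper that drive.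

Now the numbers: energies are given in electronic energy at ωB97M-V/def2-TZVP//B3LYP-D3(BJ)/def2-SVP in the gas phase, unless something else is named, and a barrier is counted from the separated molecules. The calculation finds a 23.4 kcal/mol barrier in electronic energy above the separated molecules at ωB97M-V/def2-TZVP//B3LYP-D3(BJ)/def2-SVP in the gas phase. The blind forecast of 23.0 kcal/mol for the barrier in electronic energy above the separated molecules at ωB97M-V/def2-TZVP//B3LYP-D3(BJ)/def2-SVP in the gas phase lies 0.4 kcal/mol under the calculated value and counts as a hit.

How much does that figure hang on the method? With the saddle point and the minima on both sides kept as optimised at B3LYP-D3(BJ)/def2-SVP, the barrier in electronic energy above the separated molecules in the gas phase comes to 13.9 kcal/mol at B3LYP-D3(BJ)/def2-SVP, 24.1 kcal/mol at B3LYP/6-31G(d), 21.0 kcal/mol at B3LYP-D3(BJ)/def2-TZVP, 17.2 kcal/mol at M06-2X/6-31G(d) and 23.4 kcal/mol at ωB97M-V/def2-TZVP.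

Next, each method against the one used for the geometries. Set against B3LYP-D3(BJ)/def2-SVP, B3LYP/6-31G(d)//B3LYP-D3(BJ)/def2-SVP raises the barrier, counted from the separated molecules, by 10.2 kcal/mol, both in electronic energy in the gas phase. Then, set against B3LYP-D3(BJ)/def2-SVP, B3LYP-D3(BJ)/def2-TZVP//B3LYP-D3(BJ)/def2-SVP raises the barrier, counted from the separated molecules, by 7.1 kcal/mol, both in electronic energy in the gas phase. And set against B3LYP-D3(BJ)/def2-SVP, M06-2X/6-31G(d)//B3LYP-D3(BJ)/def2-SVP raises the barrier, counted from the separated molecules, by 3.3 kcal/mol, both in electronic energy in the gas phase.

The continuum media come at the end of these notes. Going from the gas phase to a conductor-like polarizable continuum model of acetonitrile at B3LYP-D3(BJ)/def2-SVP, in electronic energy, raises the barrier, counted from the separated molecules, by 2.2 kcal/mol. Alongside it, going from the gas phase to the SMD (solvation model based on density) continuum model of acetonitrile at B3LYP-D3(BJ)/def2-SVP, in electronic energy, raises the barrier, counted from the separated molecules, by 2.1 kcal/mol. For the other solvent, going from the gas phase to a conductor-like polarizable continuum model of toluene at B3LYP-D3(BJ)/def2-SVP, in electronic energy, raises the barrier, counted from the separated molecules, by 1.3 kcal/mol. Its second model completes the set: going from the gas phase to the SMD (solvation model based on density) continuum model of toluene at B3LYP-D3(BJ)/def2-SVP, in electronic energy, raises the barrier, counted from the separated molecules, by 1.9 kcal/mol.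

Now to where the step leads. The path has a -44.2 kcal/mol reaction energy in electronic energy between the minima at the two ends of the path at ωB97M-V/def2-TZVP//B3LYP-D3(BJ)/def2-SVP in the gas phase. It also has a -50.2 kcal/mol reaction energy in electronic energy between the minima at the two ends of the path at B3LYP-D3(BJ)/def2-SVP in the gas phase. The step has a -50.8 kcal/mol reaction energy in electronic energy between the separate, relaxed molecules of the two sides at ωB97M-V/def2-TZVP//B3LYP-D3(BJ)/def2-SVP in the gas phase. The blind forecast of -33.0 kcal/mol for the reaction energy in electronic energy between the separate, relaxed molecules of the two sides at ωB97M-V/def2-TZVP//B3LYP-D3(BJ)/def2-SVP in the gas phase lies 17.8 kcal/mol over the calculated value.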